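Which groups sit on the reacting atoms of `O=[CH:3]/[C:7](O)=[CH:9]\O>>O=[C:3]=[C:7](O)[CH2:9]O`? As drawn, C3 is an aldehyde carbon: it bears a doubly bonded oxygen and H3, and a single bond joins it to C7. C7 bears a hydroxyl group and carries the double bond to C9, and C9 bears a second hydroxyl group and one hydrogen of its own. The reactant is an enediol with an aldehyde group at one end of a chain of three carbons.

A carbon-hydrogen bond forms, a carbon-hydrogen bond breaks, a carbon-carbon single bond becomes a double bond and a carbon-carbon double bond becomes a single bond: this step and the other members of its class, steps that start from one molecule, taken from a public data set and computed anew, share this pattern of bonds. The class takes in which changing bonds share an atom and leaves out all else in a structure; in size the members go up to 8 non-hydrogen atoms.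

Which atom changes its partner? That atom is H3: the C3-H3 bond breaks and the C9-H3 bond forms. C3 and C9 are both joined to C7. At the saddle point C3, C7, C9 and H3 form a ring of four atoms.

What becomes of the carbon chain? C7-C3 rises to a double bond and C7-C9 drops to a single bond. The product `O=[C:3]=[C:7](O)[CH2:9]O` is a ketene: C3 now bears its oxygen and two double bonds, and C9 is a hydroxymethyl carbon with two hydrogens, the former H3 among them.

Geometries from B3LYP-D3(BJ)/def2-SVP; on them electronic energies in the gas phase, barriers from the minimum at the reactant end of the path. This step's barrier is 68.0 kcal/mol at B3LYP-D3(BJ)/def2-SVP and 69.4 kcal/mol at ωB97M-V/def2-TZVP: it moves by +1.4 kcal/mol. The class's own record, 194 steps computed alike: a median move of +2.6 kcal/mol, eight of ten from +1.6 kcal/mol to +4.5 kcal/mol: this step lies under the lower end of that span. Add the class's median to a barrier at B3LYP-D3(BJ)/def2-SVP: in eight of ten or more of these steps the sum lay within 1.9 kcal/mol of the barrier at ωB97M-V/def2-TZVP; on a next step of the class allow for as much. With nothing added this step's barriers at B3LYP-D3(BJ)/def2-SVP and at ωB97M-V/def2-TZVP lie 1.4 kcal/mol apart; with the median added the sum reads 70.6 kcal/mol and misses by 1.2 kcal/mol: within the allowance; the allowance is the longer of the span's two sides from the median, so a step beyond the end nearer the median can still lie within the allowance. The 194 steps counted include this step.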